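Which bonds have to be made and broken, named by their atom labels, in `FC(F)(F)[C:6]1=[CH:2][C@@H:8](c2ccc(Br)cc2)[O:9]1>>FC(F)(F)[C:6](/[CH:2]=[CH:8]/c1ccc(Br)cc1)=[O:9]`? As drawn, from left to right, this step is a four-electron ring opening of a 2H-oxete. The answer for this drawing is short: O9-C8 breaks, and no two atoms that stand apart on the left become bonded on the right. What, then, is new on the product side? You have to look at the bond types. On each side stands one molecule, and the two molecules hold the same atoms. The molecule on the left contains a four-membered ring with one oxygen in it. Read round it and you meet C6, C2, C8 and O9, with C6-C2 as the ring's double bond. The molecule on the right is an open-chain ketone with O9 as its carbonyl oxygen. O9-C6 rises to a double bond. C2-C8 rises to a double bond. C6-C2 drops to a single bond. Which groups sit at the reacting atoms? C6 carries the trifluoromethyl group, C8 carries the para-bromophenyl group, and C2 and C8 each carry one hydrogen. On the left C8 is a stereocentre, with one configuration drawn; on the right it is an alkene carbon. And the geometry of the alkene on the right? As drawn it is trans: the para-bromophenyl group on C8 and C6 on C2 stand on opposite sides of C2-C8. Throughout this class one molecule becomes another; the geometries, the harmonic frequencies and the energies all come from one level, B3LYP-D3(BJ)/def2-SVP in the gas phase; a reaction energy here is the product side's energy less the reactant side's, taken between the reactant and the product, each at its lowest located minimum. A correction of -0.1 kcal/mol leads from this step's reaction energy of -33.3 kcal/mol in electronic energy to -33.4 kcal/mol with zero-point energy. Zero-point energy is what vibrations hold even at absolute zero; as many molecules leave as entered, and what changes is how stiff the vibrations are. Leaving the class aside and counting all 14,077 computed steps in which one molecule becomes another, none larger than 26 non-hydrogen atoms, the correction has a median of 0.0 kcal/mol, and four in five lie between -0.9 kcal/mol and +1.8 kcal/mol; for any such step of a class not counted here the electronic reaction energy stands as the estimate; margin 1.8 kcal/mol. For the 319 steps counted in this class alone the correction has a median of -0.5 kcal/mol and spans -0.9 kcal/mol to -0.2 kcal/mol in four cases of five; the step told here stands over that range. To estimate the reaction energy with zero-point energy of a further step of this class, take 0.5 kcal/mol off its electronic reaction energy and allow 0.4 kcal/mol, that range's farthest reach from its median; what the margin covers is the correction's spread, not the error of a reaction energy. On this step the coarser rule adds nothing: -33.3 kcal/mol against -33.4 kcal/mol computed, 0.1 kcal/mol apart, inside the coarser rule's margin of 1.8 kcal/mol. The class's rule on this step: -33.3 kcal/mol less 0.5 kcal/mol gives -33.8 kcal/mol, 0.4 kcal/mol from the computed -33.4 kcal/mol, inside the class's margin of 0.4 kcal/mol; of the two the rule by the count of molecules lands nearer; since the class's margin is the longer side of the class's range, a step beyond the end nearer the median can still lie inside that margin.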